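Notes to self, reading the drawing before touching any energy: `O=Cc1ccc([C:7]#[N+:2][S-:3])cc1.CO[CH:1]=[CH2:4]>>CO[C@H:1]1[C:7](c2ccc(C=O)cc2)=[N:2][S:3][CH2:4]1`. In the first reactant, C7 carries a benzene ring with an aldehyde group para to it. C7 is triple-bonded to N2, which holds the formal positive charge, and S3 on N2 holds the formal negative charge. In the second reactant, C1 carries the methoxy group and one hydrogen, while C4 is a methylene end with two hydrogens. C1 and C4 are joined by a double bond.

Now compare the two sides. Two new bonds form, C7-C1 and S3-C4, and they close a ring of five atoms: C1, C7, N2, S3 and C4. C1-C4 drops to a single bond. C7-N2 is drawn as a double bond in the product, and neither N2 nor S3 has a formal charge there. The methoxy group stays on C1, and the aldehyde group is drawn the same on both sides. As drawn, from left to right, this step is a 1,3-dipolar cycloaddition of a nitrile sulfide to an alkene.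

The saddle point and the minima on both sides were optimised at B3LYP-D3(BJ)/def2-SVP in gas phase, and every other level here is a single point on those geometries. Open questions: how high is the barrier at this saddle point, how far does that number differ from level to level, and where does the product lie at each level?

Convention for these notes: unless something else is named, an energy here is an electronic energy at B3LYP-D3(BJ)/def2-SVP in the gas phase, and a barrier is counted from the separated molecules.

Differences come before the barriers themselves. Take the basis set on its own: in electronic energy in the gas phase, the change from B3LYP-D3(BJ)/def2-SVP to B3LYP-D3(BJ)/def2-TZVP//B3LYP-D3(BJ)/def2-SVP raises the barrier, counted from the separated molecules, by 3.2 kcal/mol. The next level changes both the functional and the basis set: in electronic energy in the gas phase, the change from B3LYP-D3(BJ)/def2-SVP to ωB97M-V/def2-TZVP//B3LYP-D3(BJ)/def2-SVP raises the barrier, counted from the separated molecules, by 4.9 kcal/mol. The remaining level keeps the basis set of the geometry and changes the functional: in electronic energy in the gas phase, the change from B3LYP-D3(BJ)/def2-SVP to ωB97X-D/def2-SVP//B3LYP-D3(BJ)/def2-SVP raises the barrier, counted from the separated molecules, by 3.7 kcal/mol.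

Now the barriers themselves, in the same order of levels, with the geometry's own level in front. On the geometries optimised at B3LYP-D3(BJ)/def2-SVP, the saddle point's and those of the minima on both sides, the barrier in electronic energy above the separated molecules in the gas phase comes to 7.6 kcal/mol at B3LYP-D3(BJ)/def2-SVP, 10.8 kcal/mol at B3LYP-D3(BJ)/def2-TZVP, 12.5 kcal/mol at ωB97M-V/def2-TZVP and 11.3 kcal/mol at ωB97X-D/def2-SVP.

Then the other end of the step: where does the ring `CO[C@@H]1CSN=C1c1ccc(C=O)cc1` lie against the two separate reactants? For this product the calculation finds a reaction energy in electronic energy between the separate, relaxed molecules of the two sides at B3LYP-D3(BJ)/def2-SVP in the gas phase that comes to -40.6 kcal/mol. Next comes a reaction energy in electronic energy between the separate, relaxed molecules of the two sides at B3LYP-D3(BJ)/def2-TZVP//B3LYP-D3(BJ)/def2-SVP in the gas phase that comes to -37.3 kcal/mol. After that stands a reaction energy in electronic energy between the separate, relaxed molecules of the two sides at ωB97M-V/def2-TZVP//B3LYP-D3(BJ)/def2-SVP in the gas phase that comes to -48.8 kcal/mol. The list closes with a reaction energy in electronic energy between the separate, relaxed molecules of the two sides at ωB97X-D/def2-SVP//B3LYP-D3(BJ)/def2-SVP in the gas phase that comes to -47.6 kcal/mol.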